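How high is the barrier for the step drawn below, and how long are the two new carbon-carbon bonds at its transition state?

Let us begin with the drawing itself, because everything else comes from it: `n1c(c2c(cc1)n(cn2)CCCCO)NC(=O)c1ccc(-[c:11]2[n:10][n:5][c:2]([n:3][n:4]2)C)cc1.C1C[CH:8]=[CH:7]1>>O=C(Nc1nccc2c1ncn2CCCCO)c1ccc([C@@:11]23[N:4]=[N:3][C@@:2]([N:5]=[N:10]3)(C)[C@@H:7]3[C@H:8]2CC3)cc1`

Take the left side one molecule at a time. The substrate carries a six-membered ring with four nitrogen atoms and two carbon atoms. Those two carbons are C2 and C11, and the nitrogens are N3, N4, N10 and N5. C2 bears a methyl group. C11 bears a benzene ring, and that benzene ring carries an amide group opposite the point where it joins C11. The cyclobutene is a four-membered ring with one carbon-carbon double bond. Its two alkene carbons are C7 and C8.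

Now compare the right side. Two bonds form, C11-C8 and C2-C7. C8-C7 becomes a single bond. N3-N4 and N10-N5 each rise to a double bond. C2-N3, C2-N5, N4-C11 and C11-N10 each drop to a single bond.

As drawn, the step is a cycloaddition of an alkene to a tetrazine, as far as the bicycle that still holds nitrogen.

What could somebody say from these drawings? The forecaster saw the structures, the bonds that change, the method and the questions, but no number. The forecaster reasoned that the substrate's low acceptor orbital would have large coefficients at C2 and C11. It thought that the filled orbital of the alkene would overlap well there. The forecaster assumed that the four-membered ring would lift that filled orbital and make bending at C7 and C8 cheap. The forecaster expected costs on the other side of the balance. It thought that the substrate's ring would have to fold into a boat. It also thought that the aryl ring would lose some conjugation. The forecaster inferred its barrier from these gains and costs.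

The two new bonds were a separate question for the forecaster. It argued that the methyl group on C2 would donate electron density and make that carbon less electrophilic. It reasoned that the aryl ring with its amide group would make C11 the more electron-poor carbon. The forecaster judged that the size of the aryl group would cost little, because the cyclobutene should approach from the ring face. It concluded that C11-C8 should be the shorter of the two new bonds at the saddle point.

Now we can turn to the calculation. Both energies and geometries are those of a neural network potential, OrbMol v2. The potential stands in for ωB97M-V with def2-TZVPD. A small network taught on similar steps at the potential's target DFT level corrected both geometries and energies. Gas-phase electronic energy is meant, measured from the complex of the two partners.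

The step comes out with a 14.7 kcal/mol barrier. The blind guess of 16.0 kcal/mol for the barrier lay 1.3 kcal/mol too high. The barrier counts from a single conformer and arrangement of the partners, and a lower one may exist.

For the whole step, the computation yields a reaction energy that comes to -23.4 kcal/mol, from start to end of the path. The product has C11-C8 of length 1.55 Å at the path's product end and C2-C7 measuring 1.54 Å at the end of the path.

Next, let us look closely at the transition state. GFN2-xTB supplied both the charges and the Wiberg bond orders. The two new bonds show a bond order of 0.27 for C11-C8 at the saddle point and a bond order of 0.31 for C2-C7. The alkene bond of the cyclobutene shows a bond order of 1.52 for C8-C7. Around C11, the ring has a bond order of 1.24 for N4-C11 and a bond order of 1.23 for C11-N10. Around C2, it has a bond order of 1.23 for C2-N3 and a bond order of 1.23 for C2-N5. The two nitrogen-nitrogen bonds show a bond order of 1.53 for N3-N4 and a bond order of 1.54 for N10-N5.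

Now look at the two partners as wholes. The substrate has taken up electron density at the saddle point, and the cyclobutene has given up electron density at the saddle point.

That leaves the distances you asked about. The optimised saddle point has C11-C8 of length 2.18 Å. The forecast of 2.19 Å for C11-C8 came out 0.01 Å too long.

The same structure has C2-C7 of length 2.12 Å at the saddle. The guess of 2.26 Å for C2-C7 ended up 0.14 Å too long. The forecast that C11-C8 would be the shorter of the two new bonds at the saddle point did not hold.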